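The question asks how high the barrier of the step `O=[c:4]1[o:5][n:2][c:3](-[c:6]2cccc(-c3ccco3)c2)[o:1]1>>O=[C:4]=[O:5].c1coc(-c2ccc[c:6]([N:2]=[C:3]=[O:1])c2)c1` is, and in which kind of energy and from which zero that height is counted.

The five-membered ring of `O=[c:4]1[o:5][n:2][c:3](-[c:6]2cccc(-c3ccco3)c2)[o:1]1` holds C3, N2, O5, C4 and O1. C3 lies between N2 and O1 and carries the aryl ring through C6. C4 lies between O1 and O5 and carries the exocyclic oxygen. N2 is joined directly to O5, and the aryl ring bears a furyl group meta to C6. Three bonds break, C6-C3, N2-O5 and C4-O1, and C6-N2 forms. The carbon dioxide holds C4, O5 and the exocyclic oxygen, and the isocyanate holds N2, C3 and O1. As drawn, from left to right, this step is a loss of carbon dioxide from a dioxazolone to an isocyanate (the Lossen type).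

The forecaster reasoned that the weak N2-O5 bond would be the electronic trigger. The forecaster expected the aryl group to migrate well because its pi system could donate into an electron-deficient nitrogen. Several bonds would have to loosen at once, and that should keep the step demanding. The forecaster argued that carbon dioxide and the isocyanate would already be forming at the transition state, and that this would keep the barrier within reach of ordinary heating. The forecaster reasoned that a ring with a weak nitrogen-oxygen bond would be traded for two fragments with strong double bonds, so the reaction energy should be strongly negative.

Throughout this answer, energies are given in electronic energy at ωB97M-V/def2-TZVP//B3LYP-D3(BJ)/def2-SVP in the gas phase, unless something else is named, and a barrier is counted from the reactant at its lowest located minimum. The calculation gives a 45.2 kcal/mol barrier in electronic energy above the reactant at its lowest located minimum at ωB97M-V/def2-TZVP//B3LYP-D3(BJ)/def2-SVP in the gas phase. The blind forecast of 36.0 kcal/mol for the barrier in electronic energy above the reactant at its lowest located minimum at ωB97M-V/def2-TZVP//B3LYP-D3(BJ)/def2-SVP in the gas phase lies 9.2 kcal/mol under the calculated value.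

The same saddle point can be quoted in other kinds of energy. Next comes a 41.9 kcal/mol barrier in electronic energy with zero-point energy above the reactant at its lowest located minimum at ωB97M-V/def2-TZVP//B3LYP-D3(BJ)/def2-SVP in the gas phase. Then stands a 42.7 kcal/mol barrier in enthalpy above the reactant at its lowest located minimum at ωB97M-V/def2-TZVP//B3LYP-D3(BJ)/def2-SVP in the gas phase. The thermal corrections continue with a 40.2 kcal/mol barrier in free energy (harmonic, 1 atm) above the reactant at its lowest located minimum at ωB97M-V/def2-TZVP//B3LYP-D3(BJ)/def2-SVP in the gas phase. The treatment of low modes brings a 40.8 kcal/mol barrier in free energy (low modes after Grimme, 1 atm) above the reactant at its lowest located minimum at ωB97M-V/def2-TZVP//B3LYP-D3(BJ)/def2-SVP in the gas phase.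

The standard state of a free energy says at which pressure or concentration each species is counted, and a dissolved species is referred to a fixed concentration instead of a fixed gas pressure. The molar standard state carries a 40.2 kcal/mol barrier in free energy (harmonic, 1 M) above the reactant at its lowest located minimum at ωB97M-V/def2-TZVP//B3LYP-D3(BJ)/def2-SVP in the gas phase and a 40.8 kcal/mol barrier in free energy (low modes after Grimme, 1 M) above the reactant at its lowest located minimum at ωB97M-V/def2-TZVP//B3LYP-D3(BJ)/def2-SVP in the gas phase.

The zero can change as well. The path's own starting minimum supplies a 45.1 kcal/mol barrier in electronic energy above the minimum at the reactant end of the path at ωB97M-V/def2-TZVP//B3LYP-D3(BJ)/def2-SVP in the gas phase.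

The step leads on to its products. The path ends with a reaction energy of -40.8 kcal/mol in electronic energy between the minima at the two ends of the path at ωB97M-V/def2-TZVP//B3LYP-D3(BJ)/def2-SVP in the gas phase. The path also carries a reaction energy of -45.7 kcal/mol in electronic energy between the minima at the two ends of the path at B3LYP-D3(BJ)/def2-SVP in the gas phase. The products give a reaction energy of -38.0 kcal/mol in electronic energy between the separate, relaxed molecules of the two sides at ωB97M-V/def2-TZVP//B3LYP-D3(BJ)/def2-SVP in the gas phase. Concerning the overall balance, the blind forecast of -60.0 kcal/mol for the reaction energy in electronic energy between the separate, relaxed molecules of the two sides at ωB97M-V/def2-TZVP//B3LYP-D3(BJ)/def2-SVP in the gas phase lies 22.0 kcal/mol under the calculated value.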